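The problem as set: for the step `[H]/N=C(C)\[C:9](C[CH2:4][CH2:6][NH2:7])=[N:8]/[H]>>[H]/N=C(/C)[C:9]1([NH2:8])C[CH2:4]1.[NH:7]=[CH2:6]`, how high is the barrier, and where does the transition state stand between the two sides? The convention for the answer is this: unless something else is named, an energy here is an electronic energy at B3LYP-D3/TZVP in the gas phase, and a barrier is counted from the reactant as the data set optimised it on its own. The saddle point and the energies, at B3LYP-D3/TZVP, come from the RGD1 data set, which assigned the saddle point to this reaction with a trained classifier and reports no path followed from it at a DFT level; ours, on the data set's geometries, are the bond orders and charges, at B3LYP-D3(BJ)/def2-SVP.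

The solution begins with the drawn structures. The reactant `[H]/N=C(C)\[C:9](C[CH2:4][CH2:6][NH2:7])=[N:8]/[H]` carries two neighbouring imine groups, and a chain of three methylene groups runs from the imine carbon C9 to the primary amine N7. On the product side stand two molecules, `[H]/N=C(/C)[C:9]1([NH2:8])C[CH2:4]1` and `[CH2:6]=[NH:7]`. Setting the two sides next to each other shows what has to change. C4-C9 forms and closes a ring of three carbons. N8-H7 forms. C6-C4 breaks, and N7-H7 breaks. In the drawn structures C6-N7 rises to a double bond, and C9-N8 drops to a single bond. The reacting atoms H7, N7, C6, C4, C9 and N8 form a ring of six at the saddle point.

The question of the height comes next. The forecaster reasoned that the carbon-carbon bond to be cut joins two saturated carbons and has only the developing double bond to nitrogen to weaken it. It reasoned that closing a three-membered ring in the same motion should add to the cost. The forecaster thought that the conjugated diimine would help somewhat, since its carbon could accept carbanionic character and its nitrogen would welcome the proton. The calculation gives a 70.3 kcal/mol barrier in electronic energy at B3LYP-D3/TZVP in the gas phase (above the reactant as the data set optimised it on its own). On the height: the blind forecast of 52.0 kcal/mol for the barrier in electronic energy at B3LYP-D3/TZVP in the gas phase (above the reactant as the data set optimised it on its own) was 18.3 kcal/mol too low. The balance of the two sides comes out as a 33.9 kcal/mol reaction energy in electronic energy at B3LYP-D3/TZVP in the gas phase (between the molecules of the two sides, each as the data set optimised it on its own). For the back reaction the calculation gives a reverse barrier of 36.4 kcal/mol in electronic energy at B3LYP-D3/TZVP in the gas phase (above the separate products, each as the data set optimised it on its own).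

Then the hydrogen between the two nitrogens. The forecaster expected a transfer between nitrogens of like character to stand roughly in the middle. It reasoned that the donor side should be slightly the less stretched of the two, since the release of the proton would be driven by the carbon-carbon cleavage. The geometry of the saddle point shows lengths of 2.21 Å for C4-C9 and 1.08 Å for N8-H7 and 2.27 Å for C6-C4 and 1.67 Å for N7-H7 at the transition state. On the new bond to hydrogen: the forecast of 1.32 Å for N8-H7 was 0.24 Å too long. On the old one: the forecast of 1.28 Å for N7-H7 was 0.39 Å too short.

How far has each bond changed at the saddle point? A word on the quantities is needed here: the charges are IAO charges and the bond orders are of Wiberg's kind, in the IAO basis, at B3LYP-D3(BJ)/def2-SVP on the data set's geometries. For the two bonds to hydrogen, N8-H7 has made 76% of its change in bond order at the transition state, and N7-H7 has made 78% of its change in bond order. For the two carbon-carbon bonds, C6-C4 has made 62% of its change in bond order, and C4-C9 has made 30% of its change in bond order. On the ring closure set against the cleavage: C6-C4 is further along than C4-C9 at the transition state. Both bonds to hydrogen can be set against the ring closure as well: N8-H7 is further along than C4-C9 at the transition state, and at the transition state, N7-H7 is further along than C4-C9. The two bonds whose order shifts show a bond order of 1.61 for C6-N7 at the transition state and a bond order of 1.43 for C9-N8. The carbon that changes partners carries a charge of -0.40 e on C4, and its new partner a charge of 0.17 e on C9. Over the four bonds, the four forming and breaking bonds have made 61% of their change in bond order on average, and the transition state is late.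

The answer: a barrier of 70.3 kcal/mol in electronic energy at B3LYP-D3/TZVP in the gas phase (above the reactant as the data set optimised it on its own); a late transition state.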